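`C[C:7]([O:5][CH2:1][C:6](c1ccccc1Cl)=[CH2:2])=[S:3]`

I start with what sits on the atoms that must react. C7 carries a methyl group, a double bond to S3 and a single bond to O5. O5 is joined to the methylene carbon C1. C1 is joined to C6. C6 carries a phenyl ring with a chlorine beside the point of attachment, and it has a double bond to the terminal methylene carbon C2. S3 and C2 are the two ends of a chain of six atoms: S3, C7, O5, C1, C6, C2. I write the step down: `C[C:7]([O:5][CH2:1][C:6](c1ccccc1Cl)=[CH2:2])=[S:3]>>C[C:7](=[O:5])[S:3][CH2:2][C:6](c1ccccc1Cl)=[CH2:1]`. S3-C2 forms. O5-C1 breaks. The rest I read from the drawing too. C7-O5 rises to a double bond, and S3-C7 drops to a single bond. C1-C6 rises to a double bond, and C6-C2 drops to a single bond. The step drawn here, read from left to right, is a concerted [3,3] rearrangement of an O-allylic thiono compound to the S-allylic thiolo compound.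

I need one term for later. By bond order is meant the Wiberg bond order in the IAO basis.

What would one expect from the structures alone? The forecaster reasoned that the product would lie well below the reactant. It argued that trading a carbon-sulfur double bond for a carbon-oxygen double bond would pay for that. The forecaster concluded that the transition state would be early. The forecaster thought that sulfur would make long bonds. It expected O5-C1 to change before S3-C2. The forecaster reasoned that the favourable energy balance would keep the barrier under that of an ordinary oxygen rearrangement. The forecaster expected a single stage with no intermediate.

Enough. I walk the path now, and I fix the convention for its energies. Barriers are counted from the minimum at the reactant end of the path; unless something else is named they are given in electronic energy, in the gas phase, at B3LYP-D3(BJ)/def2-SVP. The path computed for this step runs through the chair saddle point. I watch S3 with C2, and O5 with C1: at 26% of the stretch of the path in which the bonds change the electronic energy at B3LYP-D3(BJ)/def2-SVP in the gas phase is 27.5 kcal/mol above the minimum at the reactant end of the path, with S3-C2 at 2.66 Å (bond order 0.18), O5-C1 at 1.74 Å (0.61).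

Where does the transition state lie? The transition state comes at 36% of the stretch of the path in which the bonds change. The blind forecast that the transition state would be early holds: judged by how far the bond changes have come, the transition state is early.

How high is it? The calculation has a barrier in electronic energy above the minimum at the reactant end of the path at ωB97M-V/def2-TZVP//B3LYP-D3(BJ)/def2-SVP in the gas phase that comes to 33.7 kcal/mol. Beside it stands a barrier in electronic energy above the minimum at the reactant end of the path at B3LYP-D3(BJ)/def2-SVP in the gas phase that comes to 29.0 kcal/mol. The blind forecast of 25.0 kcal/mol for the barrier in electronic energy above the minimum at the reactant end of the path at B3LYP-D3(BJ)/def2-SVP in the gas phase lies 4.0 kcal/mol under the calculated value.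

Do the two bonds change together or one after the other? O5-C1 is half changed at 35% of the stretch of the path in which the bonds change, and S3-C2 is half changed at 51% of that stretch. At the transition state, S3-C2 is less advanced than O5-C1. On the sequence: the blind forecast that O5-C1 would change before S3-C2 along the path has the numbers leaning in its favour: they put O5-C1 ahead, though not by enough on every measure for a firm call. The forecast that the path would run in one stage holds: along the path the bonds change in one stage.

I look at S3-C2 and O5-C1 once more: at 99% of the stretch of the path in which the bonds change the electronic energy at B3LYP-D3(BJ)/def2-SVP in the gas phase is 4.7 kcal/mol above the minimum at the reactant end of the path, with S3-C2 at 1.96 Å (bond order 0.90), O5-C1 at 2.54 Å (0.03). At 99% of that stretch the path is not yet at its end: the energy there lies 16.3 kcal/mol above the minimum at the product end of the path. For the step the calculation gives a reaction energy of -11.6 kcal/mol in electronic energy between the minima at the two ends of the path at B3LYP-D3(BJ)/def2-SVP in the gas phase.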